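As drawn, the imine `[CH2:8]=[NH:3]` carries only hydrogens on its two heavy atoms, the nitrogen N3 and the methylene carbon C8. The acid `C[C:2](=O)[OH:5]` has a carbonyl carbon, C2, which bears a methyl group, a doubly bonded oxygen and the hydroxyl oxygen O5. The product `C[C:2](=O)[NH:3][CH2:8][OH:5]` shows where these four atoms end up. The acetyl unit sits on nitrogen, and the hydroxyl group, its hydrogen still attached, sits on the former imine carbon. Reading reactants against product, N3-C2 forms, C8-O5 forms and C2-O5 breaks, while C8-N3 drops to a single bond. The whole change is written `[NH:3]=[CH2:8].C[C:2](=O)[OH:5]>>C[C:2](=O)[NH:3][CH2:8][OH:5]`. N3, C2, O5 and C8 are the reacting atoms, and at the transition state they make up a ring of four atoms.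

From the structures alone, a forecaster expected a costly exchange. It reasoned that four atoms gathering into a small ring, with nothing outside to relay a proton, should pay for it. The forecaster thought that the methyl group on C2 would offer no help and that the imine nitrogen would be an ordinary nucleophile. On the sequence, the forecaster argued that the nitrogen lone pair should attack the carbonyl carbon at the outset, so that N3-C2 would change before C8-O5. The forecaster pictured the oxygen swinging from C2 to C8 only afterwards, so that the path would run in two stages. The forecaster inferred that the transition state should come late, since the cleavage of C2-O5 was thought to wait for the nitrogen to be attached.

Two conventions are needed to follow the path. For the energies, the level is B3LYP-D3(BJ)/def2-SVP in the gas phase and the energies are given in electronic energy, unless something else is named; a barrier is counted from the complex of the two partners. For the bonds, charges are IAO charges and bond orders are Wiberg bond orders in the IAO basis.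

The top of the path comes out as a barrier of 52.7 kcal/mol in electronic energy above the complex of the two partners at B3LYP-D3(BJ)/def2-SVP in the gas phase. A single-point refinement on the same geometry yields a barrier of 53.2 kcal/mol in electronic energy above the complex of the two partners at ωB97M-V/def2-TZVP//B3LYP-D3(BJ)/def2-SVP in the gas phase. As to the height, the blind forecast of 38.0 kcal/mol for the barrier in electronic energy above the complex of the two partners at B3LYP-D3(BJ)/def2-SVP in the gas phase came out 14.7 kcal/mol too low.

Where along the bond changes does this summit stand? The transition state comes at 42% of the stretch of the path in which the bonds change. The blind forecast that the transition state would be late does not hold: judged by how far the bond changes have come, the transition state is central.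

Just past the summit, the thing to look at is how the oxygen O5 is shared between its old carbon and its new one, and how closely the nitrogen is tied to C2: at 50% of the stretch of the path in which the bonds change the electronic energy at B3LYP-D3(BJ)/def2-SVP in the gas phase is 49.7 kcal/mol above the complex of the two partners, with N3-C2 at 1.67 Å (bond order 0.68), C8-O5 at 1.89 Å (0.52), C2-O5 at 1.83 Å (0.40).

Does the bond that is given up keep pace with the bond to nitrogen? In the calculation, along the path C2-O5 and N3-C2 change together. Concerning the two new bonds, the blind forecast that N3-C2 would change before C8-O5 along the path has the numbers leaning in its favour: just past the summit they put N3-C2 ahead, though not by enough on every measure for a firm call. With regard to the profile as a whole, the forecast that the path would run in two stages does not hold: the path has a single stage.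

What remains is the product end of the stretch, where the four-atom ring has opened and the question is where the amide bond, the hydroxymethyl bond and the energy have settled: at 100% of the stretch of the path in which the bonds change the electronic energy at B3LYP-D3(BJ)/def2-SVP in the gas phase is 0.4 kcal/mol below the complex of the two partners, with N3-C2 at 1.41 Å (bond order 1.08), C8-O5 at 1.42 Å (0.97), C2-O5 at 2.50 Å (0.01).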